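Look at the two molecules before you think about any energy. The imine `[H]/[N:5]=[CH:7]/C` has a nitrogen, N5, that carries one hydrogen, doubly bonded to C7, and C7 carries a hydrogen and a methyl group. Its partner `N[C:4](O)=[O:2]` has a central carbon, C4, doubly bonded to O2, with an amino group and a hydroxyl group as the other two neighbours of C4. The product is `C[CH:7]1[O:2][C:4](N)(O)[NH:5]1`.

What has to happen to get there? N5-C4 forms and C7-O2 forms. C4-O2 drops to a single bond, and C7-N5 drops to a single bond. So two double bonds lie side by side and trade their second bonds for two new links. How many atoms take part at the saddle point? Four: N5, C4, O2 and C7 form a ring of four atoms there. In the product C4 keeps its amino and hydroxyl groups, and N5 keeps its hydrogen.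

Now you need an energy, and with it a convention. Please note it once: barriers are counted from the separated molecules; unless something else is named they are given in electronic energy, in the gas phase, at B3LYP-D3(BJ)/def2-SVP. The saddle point and the minima on both sides were optimised at that level, and every other level is a single point on those structures.

Here is what is open. How much does the barrier of this step move when you change the level? Which way does each change go?

Take the shifts one level after another. You begin with the closest relative by name: set against B3LYP-D3(BJ)/def2-SVP, B3LYP/def2-SVP//B3LYP-D3(BJ)/def2-SVP raises the barrier, counted from the separated molecules, by 4.7 kcal/mol, both in electronic energy in the gas phase. Next you change both parts of the name: set against B3LYP-D3(BJ)/def2-SVP, M06-2X/def2-TZVP//B3LYP-D3(BJ)/def2-SVP raises the barrier, counted from the separated molecules, by 2.6 kcal/mol, both in electronic energy in the gas phase. Then comes the remaining level: set against B3LYP-D3(BJ)/def2-SVP, ωB97M-V/def2-TZVP//B3LYP-D3(BJ)/def2-SVP raises the barrier, counted from the separated molecules, by 1.5 kcal/mol, both in electronic energy in the gas phase.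

And how high is the barrier itself at each level? The calculation gives the values in the same order of levels: keeping the structures of the saddle point and of the minima on both sides as B3LYP-D3(BJ)/def2-SVP gave them, the barrier in electronic energy above the separated molecules in the gas phase is 49.2 kcal/mol at B3LYP-D3(BJ)/def2-SVP, 53.9 kcal/mol at B3LYP/def2-SVP, 51.7 kcal/mol at M06-2X/def2-TZVP and 50.6 kcal/mol at ωB97M-V/def2-TZVP.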